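A: Start at the reactant end of the path, with the ring and its hydrogens as drawn: `COC(=O)[C:6]1=[CH:2][CH2:7]N(C(C)=O)[CH2:1]1>>COC(=O)[c:6]1[cH:2][cH:7]n(C(C)=O)[cH:1]1.[H][H]`.

B: What does the ring hold?

A: The ring has five members, four carbons and one nitrogen. The nitrogen carries the acetyl group, C6 carries the ester group, and the double bond joins C2 to C6. C1 and C7 are the two ring carbons bonded to the nitrogen, and each has two hydrogens, among them H1 on C1 and H7 on C7. As drawn, from left to right, this step is a loss of dihydrogen from a five-membered ring (a 1,4-elimination across the ring).

B: Which bonds have to change?

A: H7-C7 breaks, C1-H1 breaks, and H7-H1 forms. In the drawn product C7-C2 and C6-C1 are double bonds and C2-C6 is a single bond, and the ring nitrogen still carries the acetyl group.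

B: Where does the transition state lie, and do the bonds change together or in turn? And in what terms do we read the path?

A: Energies are given in electronic energy at B3LYP-D3(BJ)/def2-SVP in the gas phase, unless something else is named, and a barrier is counted from the minimum at the reactant end of the path. Bond orders are Wiberg bond orders in the IAO basis and charges are IAO charges. Follow H7-H1 along with H7-C7 and C1-H1 on the climb: at 27% of the stretch of the path in which the bonds change the electronic energy at B3LYP-D3(BJ)/def2-SVP in the gas phase is 54.2 kcal/mol above the minimum at the reactant end of the path, with H7-H1 at 1.25 Å (bond order 0.24), H7-C7 at 1.42 Å (0.62), C1-H1 at 1.39 Å (0.64).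

B: Where does the transition state lie?

A: The transition state comes at 37% of the stretch of the path in which the bonds change.

B: How high does it stand?

A: The calculation gives a barrier of 57.4 kcal/mol in electronic energy above the minimum at the reactant end of the path at B3LYP-D3(BJ)/def2-SVP in the gas phase. Right beside it stands a barrier of 60.0 kcal/mol in electronic energy above the minimum at the reactant end of the path at ωB97M-V/def2-TZVP//B3LYP-D3(BJ)/def2-SVP in the gas phase.

B: How far have the bonds come there?

A: The three forming and breaking bonds have made 46% of their change in bond order at the transition state, on average: by that measure (under 40% early, over 60% late) it is central; where it lies on the way, in per cent of the stretch, is another measure.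

B: Which of the two breaking bonds is further along at the transition state, H7-C7 or C1-H1?

A: At the transition state, H7-C7 and C1-H1 are about equally far along.

B: Do the bonds change together or one after the other?

A: Along the path H7-C7 and C1-H1 change together, and along the path H7-C7 and H7-H1 change together. Along the path the bonds change in one stage.

B: At what point does each of the three reach half of its change?

A: H7-C7 reaches half of its change at 37% of the stretch of the path in which the bonds change, C1-H1 reaches half of its change at 38% of that stretch, and H7-H1 reaches half of its change at 42% of that stretch.

B: Now go on along the path and take H7-H1 once more.

A: Here at 94% of the stretch of the path in which the bonds change the electronic energy at B3LYP-D3(BJ)/def2-SVP in the gas phase is 29.3 kcal/mol above the minimum at the reactant end of the path, with H7-H1 at 0.77 Å (bond order 0.92), H7-C7 at 2.08 Å (0.05), C1-H1 at 2.07 Å (0.05). At 94% of that stretch the path is not yet at its end: the energy there lies 16.0 kcal/mol above the minimum at the product end of the path. The step carries a 13.3 kcal/mol reaction energy in electronic energy between the minima at the two ends of the path at B3LYP-D3(BJ)/def2-SVP in the gas phase.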